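In `Fc1cc(F)cc(/[CH:3]=[CH:2]/[CH2:5][N:9]=[N+:6]=[N-:1])c1>>Fc1cc(F)cc([C@@H:3]([N:1]=[N+:6]=[N-:9])[CH:2]=[CH2:5])c1`, N1-C3 is the bond to be made and N9-C5 the bond to be broken. As drawn, from left to right, this step is a [3,3]-sigmatropic shift of an allylic azide (Winstein rearrangement). The reactant is a three-carbon chain with an azide group at one end and an aryl ring at the other. C5 is a methylene carbon, bearing two hydrogens and the azide group through N9. C2 carries one hydrogen and stands between C5 and C3. C3 carries one hydrogen and the aryl ring, a phenyl ring with fluorine at both meta positions, and the double bond C2-C3 is drawn trans. The azide group is a chain of three nitrogens: N9 is bonded to carbon, N6 stands in the middle with a formal positive charge, and N1 is the free terminus with a formal negative charge. Six atoms take part in the change of bonding, three carbons and three nitrogens, joined in one open chain from C3 through C2, C5, N9 and N6 to N1. Along this chain, C2-C3 drops to a single bond and C5-C2 rises to a double bond. The product is an isomer of the reactant: the azide group now stands on C3 through N1, with N9 as its free terminus and the formal negative charge, and C2 and C5 now make up a terminal vinyl group. C3 bears one hydrogen, the aryl ring, N1 and C2, and is a stereocentre, drawn as one configuration. On geometries from B3LYP-D3(BJ)/def2-SVP throughout: electronic energies in the gas phase, with barriers from the reactant at its lowest located minimum. The barrier of this step: 28.6 kcal/mol at B3LYP/def2-SVP; 25.8 kcal/mol at B3LYP-D3(BJ)/def2-SVP; the move, -2.8 kcal/mol. Over 46 steps of the class, computed alike, that change has a median of -2.7 kcal/mol; its middle eight tenths run from -2.9 kcal/mol to -2.3 kcal/mol: this step lies inside that span. In eight of ten or more of these steps the class's median, added to the barrier at B3LYP/def2-SVP, gave the barrier at B3LYP-D3(BJ)/def2-SVP to within 0.4 kcal/mol: on a next step of the class computed alike allow for that much. For this step too the sum came within the allowance: 25.9 kcal/mol, 0.1 kcal/mol from its barrier at B3LYP-D3(BJ)/def2-SVP; with nothing added the two barriers lie 2.8 kcal/mol apart; this step is itself among the 46 steps counted.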